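Let us look at the drawing: `F[C:5]F.C1C[CH:4]=[C:6](C2OCCO2)C1>>F[C:5]1(F)[C@H:4]2CCC[C@@:6]12C1OCCO1`. C5 carries two fluorine atoms and nothing else. The other partner is a five-membered carbon ring with one double bond. That double bond joins C4 and C6. C4 bears one hydrogen, and C6 bears a dioxolane group, attached through the carbon between its two oxygens. The new bonds are C5-C4 and C5-C6, and C4-C6 drops to a single bond. The product carries a three-membered ring fused to the five-membered carbon ring.

The step drawn here, read from left to right, is an addition of a singlet carbene to an alkene (cyclopropanation).

Now we take our time over one word on the board: barrier. How high is it for this step? Which kind of energy do we quote it in, and from which zero do we count it?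

We need a convention before any energy, so let us fix it: unless the sentence names something else, read every energy as electronic energy at ωB97M-V/def2-TZVP on geometries from B3LYP-D3(BJ)/def2-SVP in the gas phase and every barrier as measured from the separated molecules. The starting entry for this saddle point is a barrier of 7.2 kcal/mol in electronic energy above the separated molecules at ωB97M-V/def2-TZVP//B3LYP-D3(BJ)/def2-SVP in the gas phase.

Now we walk through the kinds of energy, one at a time. The zero-point term brings us to a barrier of 8.2 kcal/mol in electronic energy with zero-point energy above the separated molecules at ωB97M-V/def2-TZVP//B3LYP-D3(BJ)/def2-SVP in the gas phase. Enthalpy is the next entry, with a barrier of 7.8 kcal/mol in enthalpy above the separated molecules at ωB97M-V/def2-TZVP//B3LYP-D3(BJ)/def2-SVP in the gas phase. Free energy comes after that, and the calculation has a barrier of 19.8 kcal/mol in free energy (harmonic, 1 atm) above the separated molecules at ωB97M-V/def2-TZVP//B3LYP-D3(BJ)/def2-SVP in the gas phase. The treatment of the low modes is the next thing to vary, and there we write a barrier of 20.3 kcal/mol in free energy (low modes after Grimme, 1 atm) above the separated molecules at ωB97M-V/def2-TZVP//B3LYP-D3(BJ)/def2-SVP in the gas phase.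

One choice remains. The standard state of a free energy for dissolved molecules says at which fixed concentration each molecule is counted, in place of a fixed pressure. On that state the harmonic treatment carries a barrier of 17.9 kcal/mol in free energy (harmonic, 1 M) above the separated molecules at ωB97M-V/def2-TZVP//B3LYP-D3(BJ)/def2-SVP in the gas phase. With the low modes treated as before, we arrive at a barrier of 18.4 kcal/mol in free energy (low modes after Grimme, 1 M) above the separated molecules at ωB97M-V/def2-TZVP//B3LYP-D3(BJ)/def2-SVP in the gas phase.

So far every entry on the board starts from the separated molecules. The two partners also form a complex, and that gives us a second place to start. Taking that complex as our zero, we write down a barrier of 10.7 kcal/mol in electronic energy above the complex of the two partners at ωB97M-V/def2-TZVP//B3LYP-D3(BJ)/def2-SVP in the gas phase. From the same zero, the free energy entry is a barrier of 12.5 kcal/mol in free energy (low modes after Grimme, 1 M) above the complex of the two partners at ωB97M-V/def2-TZVP//B3LYP-D3(BJ)/def2-SVP in the gas phase.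

How far apart do the two zeros lie? Counted from the complex of the two partners the barrier in electronic energy at B3LYP-D3(BJ)/def2-SVP in the gas phase is 5.9 kcal/mol higher than counted from the separated molecules. Keep basis-set superposition in mind: with a double-zeta basis, partners that sit close use each other's basis functions, so the complex and the saddle point both come out a few kcal/mol too low relative to the separated molecules.

And where does the step lead? The path ends with a -46.1 kcal/mol reaction energy in electronic energy between the minima at the two ends of the path at ωB97M-V/def2-TZVP//B3LYP-D3(BJ)/def2-SVP in the gas phase. The same two minima show a -49.6 kcal/mol reaction energy in electronic energy between the minima at the two ends of the path at B3LYP-D3(BJ)/def2-SVP in the gas phase.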